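Read the drawing before anything else: `C[CH:7]=[N+:4]=[N-:3].CCC[C:2]1=[CH:9]CCC1>>CCC[C@@:2]12CCC[C@@H:9]1[N:3]=[N:4][C@H:7]2C`. On the left, C7 carries a methyl group and one hydrogen and is tied to N4, which is tied in turn to the end nitrogen N3. In the other molecule, C2 carries the propyl group and C9 carries one hydrogen. Both lie in the five-membered ring and are joined by its double bond. The drawing asks for two new bonds, C7-C2 and N3-C9. C2-C9 drops to a single bond, and C7-N4 drops to a single bond too. On the right, a new five-membered ring shares C2-C9 with the old ring, and C2 ends up with four carbon neighbours and no hydrogen.

The step drawn here, read from left to right, is a 1,3-dipolar cycloaddition of a diazo compound to an alkene.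

The forecaster reasoned that this alkene lacked an ester or nitrile group to lower its orbital. It reasoned that the frontier gap would be large, and it expected both partners to pay for distortion. The forecaster expected a hard approach of C7 to C2, since C2 would become a quaternary centre. It expected a barrier above those of activated alkenes. The forecaster reasoned that two pi bonds would become two sigma bonds and that the diazo group was a high-energy dipole. It expected a step that released energy, with part of the gain lost to the ring fusion and the quaternary carbon.

Time to turn to the calculation. Energies are given in electronic energy at ωB97M-V/def2-TZVP//B3LYP-D3(BJ)/def2-SVP in the gas phase and a barrier is counted from the separated molecules, unless something else is named. For this saddle point the calculation gives a barrier of 16.9 kcal/mol at ωB97M-V/def2-TZVP//B3LYP-D3(BJ)/def2-SVP in the gas phase, in electronic energy, above the separated molecules. The blind forecast of 21.0 kcal/mol for the barrier in electronic energy above the separated molecules at ωB97M-V/def2-TZVP//B3LYP-D3(BJ)/def2-SVP in the gas phase came out 4.1 kcal/mol too high.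

Two molecules can also rest side by side as a complex, and that minimum is another place to start counting. The same saddle point then carries a barrier of 20.0 kcal/mol at ωB97M-V/def2-TZVP//B3LYP-D3(BJ)/def2-SVP in the gas phase, in electronic energy, above the complex of the two partners. Next comes the distance between the two zeros. Counted from the complex of the two partners the barrier in electronic energy at B3LYP-D3(BJ)/def2-SVP in the gas phase is 4.3 kcal/mol higher than counted from the separated molecules. One caution: in a basis of this size each partner borrows the other's basis functions once the two are close, which lowers the complex and the transition state by a few kcal/mol against the separated molecules (basis-set superposition).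

Then there is the choice of method. Keeping the structures of the saddle point and of the minima on both sides as B3LYP-D3(BJ)/def2-SVP gave them, the barrier in electronic energy above the separated molecules in the gas phase is 13.2 kcal/mol at B3LYP-D3(BJ)/def2-SVP, 16.0 kcal/mol at B3LYP-D3(BJ)/def2-TZVP, 15.1 kcal/mol at PBE0-D3(BJ)/def2-TZVP, 19.0 kcal/mol at ωB97X-D/def2-TZVP and 16.9 kcal/mol at ωB97M-V/def2-TZVP. Taking the shifts one at a time, set against B3LYP-D3(BJ)/def2-SVP, B3LYP-D3(BJ)/def2-TZVP//B3LYP-D3(BJ)/def2-SVP raises the barrier, counted from the separated molecules, by 2.8 kcal/mol; both barriers are in electronic energy in the gas phase. Next in the row, set against B3LYP-D3(BJ)/def2-SVP, PBE0-D3(BJ)/def2-TZVP//B3LYP-D3(BJ)/def2-SVP raises the barrier, counted from the separated molecules, by 1.9 kcal/mol; both barriers are in electronic energy in the gas phase. Closing the row, set against B3LYP-D3(BJ)/def2-SVP, ωB97X-D/def2-TZVP//B3LYP-D3(BJ)/def2-SVP raises the barrier, counted from the separated molecules, by 5.8 kcal/mol; both barriers are in electronic energy in the gas phase.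

What remains is where the step leads. The path ends on a -36.4 kcal/mol reaction energy at ωB97M-V/def2-TZVP//B3LYP-D3(BJ)/def2-SVP in the gas phase, in electronic energy, between the minima at the two ends of the path. The geometry's own method gives a -28.6 kcal/mol reaction energy at B3LYP-D3(BJ)/def2-SVP in the gas phase, in electronic energy, between the minima at the two ends of the path. The separated molecules show a -39.9 kcal/mol reaction energy at ωB97M-V/def2-TZVP//B3LYP-D3(BJ)/def2-SVP in the gas phase, in electronic energy, between the separate, relaxed molecules of the two sides. The blind forecast of -31.0 kcal/mol for the reaction energy in electronic energy between the separate, relaxed molecules of the two sides at ωB97M-V/def2-TZVP//B3LYP-D3(BJ)/def2-SVP in the gas phase came out 8.9 kcal/mol too high.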